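Begin with a ring, and keep it in view: the step in front of you is `COC[C:4](=[CH2:9])[CH2:6][S@@:8](C)=[O:5]>>COC[C:4]([CH2:9][O:5][S:8]C)=[CH2:6]`, and at its saddle point the reacting atoms C9, C4, C6, S8 and O5 form a ring of five atoms.

What has to change to get you from left to right? On the left, C6 is bonded to S8, S8 carries O5 by a double bond, and C9 is joined to C4 by a double bond. On the right, O5 stands between C9 and S8. So C9-O5 forms and C6-S8 breaks. And the other bonds of the ring? C4-C6 rises to a double bond, while C9-C4 and S8-O5 each drop to a single bond. Outside the ring, C4 keeps its methoxymethyl group and S8 its methyl group.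

As drawn, from left to right, this step is a [2,3]-sigmatropic rearrangement of an allylic sulfoxide or selenoxide (the Mislow-Evans type).

Where do the structures come from? The saddle point and the minima on both sides were optimised at B3LYP-D3(BJ)/def2-SVP, and every other level you meet today is a single point on those geometries. For the energies, here the level is B3LYP-D3(BJ)/def2-SVP in the gas phase, energies are told in electronic energy and a barrier is measured from the reactant at its lowest located minimum, save where something else is named.

So, two open questions for you. How high is the barrier to this reorganisation of the ring, level by level? And where does the product lie against the reactant?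

Take the barrier. Level after level on the same structures (the saddle point and the minima on both sides, from B3LYP-D3(BJ)/def2-SVP), the barrier in electronic energy above the reactant at its lowest located minimum in the gas phase reads 16.5 kcal/mol at B3LYP-D3(BJ)/def2-SVP, 17.8 kcal/mol at B3LYP-D3(BJ)/6-31G(d), 23.3 kcal/mol at M06-2X/6-311+G(d,p), 28.0 kcal/mol at M06-2X/def2-TZVP, 26.5 kcal/mol at PBE0-D3(BJ)/def2-TZVP and 28.8 kcal/mol at ωB97M-V/def2-TZVP.

Now the reaction energy. The geometry's own level gives a -8.8 kcal/mol reaction energy in electronic energy between the reactant and the product, each at its lowest located minimum at B3LYP-D3(BJ)/def2-SVP in the gas phase, and beside it stands a -6.7 kcal/mol reaction energy in electronic energy between the reactant and the product, each at its lowest located minimum at B3LYP-D3(BJ)/6-31G(d)//B3LYP-D3(BJ)/def2-SVP in the gas phase. Next you have a -8.5 kcal/mol reaction energy in electronic energy between the reactant and the product, each at its lowest located minimum at M06-2X/6-311+G(d,p)//B3LYP-D3(BJ)/def2-SVP in the gas phase, and then a 0.0 kcal/mol reaction energy in electronic energy between the reactant and the product, each at its lowest located minimum at M06-2X/def2-TZVP//B3LYP-D3(BJ)/def2-SVP in the gas phase. Two levels remain, and they give a 5.6 kcal/mol reaction energy in electronic energy between the reactant and the product, each at its lowest located minimum at PBE0-D3(BJ)/def2-TZVP//B3LYP-D3(BJ)/def2-SVP in the gas phase and a 1.6 kcal/mol reaction energy in electronic energy between the reactant and the product, each at its lowest located minimum at ωB97M-V/def2-TZVP//B3LYP-D3(BJ)/def2-SVP in the gas phase.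

What separates each barrier from the geometry's own level? Go along the same row of levels. To open the row, with B3LYP-D3(BJ)/def2-SVP as the reference, B3LYP-D3(BJ)/6-31G(d)//B3LYP-D3(BJ)/def2-SVP gives a barrier, counted from the reactant at its lowest located minimum, that is 1.3 kcal/mol higher, in electronic energy in the gas phase. Next, with B3LYP-D3(BJ)/def2-SVP as the reference, M06-2X/6-311+G(d,p)//B3LYP-D3(BJ)/def2-SVP gives a barrier, counted from the reactant at its lowest located minimum, that is 6.8 kcal/mol higher, in electronic energy in the gas phase. Then, with B3LYP-D3(BJ)/def2-SVP as the reference, M06-2X/def2-TZVP//B3LYP-D3(BJ)/def2-SVP gives a barrier, counted from the reactant at its lowest located minimum, that is 11.5 kcal/mol higher, in electronic energy in the gas phase. With B3LYP-D3(BJ)/def2-SVP as the reference, PBE0-D3(BJ)/def2-TZVP//B3LYP-D3(BJ)/def2-SVP gives a barrier, counted from the reactant at its lowest located minimum, that is 10.0 kcal/mol higher, in electronic energy in the gas phase. To close the row, with B3LYP-D3(BJ)/def2-SVP as the reference, ωB97M-V/def2-TZVP//B3LYP-D3(BJ)/def2-SVP gives a barrier, counted from the reactant at its lowest located minimum, that is 12.3 kcal/mol higher, in electronic energy in the gas phase.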